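Student: Which bonds have to be made and broken in `[CH:6]#[CH:2].C[B:1](Cl)[Cl:9]>>C[B:1](Cl)/[CH:6]=[CH:2]\[Cl:9]`?

Tutor: C6-B1 and C2-Cl9 have to be made, and B1-Cl9 has to be broken. The step drawn here, read from left to right, is a haloboration of an alkyne, boron and the halogen adding to one side over four centres. On the left stand two molecules. One is ethyne, `[CH:6]#[CH:2]`, whose carbons C6 and C2 are joined by a triple bond and each carry one hydrogen. The other, `C[B:1](Cl)[Cl:9]`, has boron B1 bearing a methyl group and two chlorine atoms, and Cl9 is the chlorine that changes partner. On the right stands one molecule, `C[B:1](Cl)/[CH:6]=[CH:2]\[Cl:9]`, in which B1 is bonded to C6 and Cl9 to C2. C6-C2 is a double bond there. B1 and Cl9 stand cis across it as drawn. Boron in the product carries one chlorine where the reactant had two, and each of C6 and C2 bears a hydrogen beside its new bond.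

A single level serves throughout, B3LYP-D3(BJ)/def2-SVP in the gas phase, for geometries and harmonic frequencies too; throughout this class two molecules become one; a reaction energy here is the product side's energy less the reactant side's, taken between the separate, relaxed molecules of the two sides. This step's reaction energy is -22.0 kcal/mol in electronic energy and -18.4 kcal/mol with zero-point energy: a correction of +3.6 kcal/mol. Every vibration keeps some energy even at absolute zero, its zero-point energy; one molecule made from two has more vibrations than the two had together. Class aside, over 22,029 computed steps in which two molecules become one, none larger than 28 non-hydrogen atoms, +4.5 kcal/mol is the median correction, and from +3.4 kcal/mol to +5.6 kcal/mol lie four in five; a step of an unknown class can go by this: add 4.5 kcal/mol to its electronic reaction energy, give or take 1.1 kcal/mol. That margin comes from the classes counted, most of them cycloadditions, and holds less often outside them. Within the class, over 62 counted steps, the correction has its median at +2.7 kcal/mol; +2.4 kcal/mol to +3.1 kcal/mol holds four of five; the step told here stands over that range. With the class known, add 2.7 kcal/mol to a further step's electronic reaction energy to get the one with zero-point energy, with a margin of 0.4 kcal/mol, that range's farthest reach from its median; a margin here is on the correction alone, not on the reaction energy's own accuracy. The coarser rule, worked on this step, gives -17.5 kcal/mol where the calculation has -18.4 kcal/mol: 0.9 kcal/mol apart, inside the coarser rule's margin of 1.1 kcal/mol. The class's rule yields -22.0 kcal/mol plus 2.7 kcal/mol, that is -19.3 kcal/mol, and leaves 0.9 kcal/mol to the computed -18.4 kcal/mol: outside the class's margin of 0.4 kcal/mol; the two estimates are equally close.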